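What sits on the reacting atoms? In the ethyl member, drawn as `CC[N-:7]/[N+:9](C)=[N:6]/C.Br[C:2]#[CH:3]>>CC[N:7]1[N:9](C)[N:6](C)[CH:3]=[C:2]1Br`, N7 carries an ethyl group and the negative charge, N9 carries a methyl group and the positive charge, and N6 carries a methyl group. The partner has a bromine on C2 and a hydrogen on C3. The trifluoroacetyl member, `C/[N:6]=[N+:9](\C)[N-:7]C(=O)C(F)(F)F`, keeps the three nitrogens and their methyl groups, and a trifluoroacetyl group stands on N7 in place of the ethyl group.

Which atom does the change touch? N7 is an atom that gains a bond. N7-C2 forms, and N6-C3 forms in the same step. The product holds a ring of five atoms.

What should the group on N7 do to the barrier? The forecaster reasoned that the ethyl group would leave the negative charge on N7 available. It expected the trifluoroacetyl group to draw that charge into the carbonyl. The forecaster argued that this delocalisation would be given up in the new bond to C2. It reasoned that the occupied frontier orbital of the dipole would also lie lower and weaken the interaction with the alkyne. The forecaster concluded that the ethyl member would have the lower barrier, and it guessed a size for the gap.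

Barriers are counted from the separated molecules; unless something else is named they are given in electronic energy, in the gas phase, at ωB97M-V/def2-TZVP//B3LYP-D3(BJ)/def2-SVP. On the direction of the change: the blind forecast that the ethyl member would have the lower barrier does not hold: the barrier in electronic energy above the separated molecules at ωB97M-V/def2-TZVP//B3LYP-D3(BJ)/def2-SVP in the gas phase for the ethyl member, 16.5 kcal/mol, is higher than that for the trifluoroacetyl member, 13.6 kcal/mol. The blind forecast of 5.0 kcal/mol for the gap by which the ethyl member would lie below the other, both barriers taken in electronic energy above the separated molecules at ωB97M-V/def2-TZVP//B3LYP-D3(BJ)/def2-SVP in the gas phase, came out 7.9 kcal/mol too large. In the calculation, the barrier in electronic energy above the separated molecules at ωB97M-V/def2-TZVP//B3LYP-D3(BJ)/def2-SVP in the gas phase of the ethyl member lies 2.9 kcal/mol above that of the trifluoroacetyl member. Beside it stands a second pair of barriers: the barrier in electronic energy above the separated molecules at B3LYP-D3(BJ)/def2-SVP in the gas phase for the trifluoroacetyl member, 7.8 kcal/mol, is lower than that for the ethyl member, 12.2 kcal/mol.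

What do the two transition states look like? The group sits on N7, and the bond to ask about is N7-C2, with N6-C3 beside it. The bond orders are of Wiberg's kind, in the IAO basis and the charges are IAO charges, at B3LYP-D3(BJ)/def2-SVP. How far have these bonds come in each member? The two members are about the same in the mean share of their change in bond order that the two forming bonds have made, the charge on N7 and the charge on C3, all at the transition state. The transition state is early in both members. N6-C3 and N7-C2 are about equally far along at the transition state of the ethyl member.

How evenly do the bonds change in each member? The synchronicity at the transition state of the ethyl member, 0.97, is larger than that at the transition state of the trifluoroacetyl member, 0.89.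

Where does the step end? As computed, the reaction energy in electronic energy between the separate, relaxed molecules of the two sides at ωB97M-V/def2-TZVP//B3LYP-D3(BJ)/def2-SVP in the gas phase for the trifluoroacetyl member, -62.8 kcal/mol, is lower than that for the ethyl member, -59.7 kcal/mol.

What of the charges on the other two reacting atoms? In the optimised structures, the charge on C2 at the transition state of the ethyl member, -0.20 e, is more negative than that at the transition state of the trifluoroacetyl member, -0.16 e. Then comes N6: the charge on N6 at the transition state of the ethyl member, -0.24 e, is more negative than that at the transition state of the trifluoroacetyl member, -0.18 e.

Does the charge on N6 go along with the barrier here?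

In this pair the lower barrier in electronic energy above the separated molecules at ωB97M-V/def2-TZVP//B3LYP-D3(BJ)/def2-SVP in the gas phase goes with the less negative charge on N6 at the transition state.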